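As drawn in `Br[C:9]([CH:2]=[C:3]=[O:7])=[O:6].C[C:10](C(F)(F)F)=[O:8]>>C[C@:10]1(C(F)(F)F)[O:6][C:9](Br)=[CH:2][C:3](=[O:7])[O:8]1`, the reacting oxygen O6 belongs to an acyl bromide group, with the bromine atom on C9, and the reacting carbon C3 is the central carbon of a ketene group, attached to C2, which bears one hydrogen. On the other molecule, the carbonyl carbon C10 carries a methyl group and a trifluoromethyl group, and O8 is its carbonyl oxygen. The step drawn here, read from left to right, is a [4+2] cycloaddition of an alpha-oxoketene with a carbonyl compound to a 1,3-dioxin-4-one. The left side holds two separate molecules: one is both an acyl bromide and a ketene, the other is a ketone. The right side holds one molecule, built around a six-membered ring with two oxygen atoms in it. Two bonds form. The new bond O6-C10 joins the acyl oxygen to the ketone carbon, and the new bond C3-O8 joins the central ketene carbon to the ketone oxygen. No pair of bonded atoms comes apart in this step. O6-C9 drops to a single bond, C2-C3 drops to a single bond, and C10-O8 drops to a single bond, while C9-C2 rises to a double bond. C9 is now an alkene carbon bearing the bromine atom, and C3 is the carbonyl carbon of an ester group, with O7 outside the ring. C10 is a stereocentre in the product, bonded to both ring oxygens and drawn in one configuration. A reaction energy here is the product side's energy less the reactant side's, taken between the separate, relaxed molecules of the two sides; energies, geometries and harmonic frequencies alike come from B3LYP-D3(BJ)/def2-SVP, gas phase; in this class two molecules become one; 298.15 K, every species an ideal gas at 1 atm. In electronic energy the reaction energy is -19.7 kcal/mol, in free energy -0.1 kcal/mol: this step's correction comes to +19.6 kcal/mol. By itself the entropy term is +16.7 kcal/mol: of two molecules' translation and rotation only one molecule's is left in the product; zero-point energy and thermal enthalpy make up the other +2.9 kcal/mol of the correction. Over all 22,021 computed steps in which two molecules become one, whatever their class, none larger than 28 non-hydrogen atoms, the median of the corrections is +18.1 kcal/mol and four in five fall between +16.1 kcal/mol and +19.7 kcal/mol; a step of an unknown class can go by this: add 18.1 kcal/mol to its electronic reaction energy, give or take 2.0 kcal/mol. That margin comes from the classes counted, most of them cycloadditions, and does not hold for every class: many steps that join two molecules add only about 15 kcal/mol. +19.7 kcal/mol is the median correction of 473 counted steps of this one class; four in five of them lie from +18.8 kcal/mol to +20.5 kcal/mol; the step told here stands inside that range. To estimate the reaction energy in free energy of a further step of this class, add 19.7 kcal/mol to its electronic reaction energy and allow 0.9 kcal/mol, as far as that range reaches from the median; both margins are on the correction between the two kinds of energy, neither on the level's own error. The coarser rule, worked on this step, gives -1.6 kcal/mol where the calculation has -0.1 kcal/mol: 1.5 kcal/mol apart, inside the coarser rule's margin of 2.0 kcal/mol. By the class's rule the estimate is -19.7 kcal/mol plus 19.7 kcal/mol, or 0.0 kcal/mol: a gap of 0.1 kcal/mol to the computed -0.1 kcal/mol, inside that rule's margin of 0.9 kcal/mol; of the two the class's rule lands nearer.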